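`C1N[C@H]1[C@H:8]1C[NH:2]1`

Student: In this bis-aziridine, how does H8 get from C8 to N2, and how high is the climb?

Start with what the drawing shows. The reactant `C1N[C@H]1[C@H:8]1C[NH:2]1` consists of two three-membered rings, each holding one nitrogen, joined by a single bond between two ring carbons. C8 is one of these linking carbons. It carries H8, and within its own ring it is bonded to N2 and to a methylene group. N2 bears one hydrogen of its own. In the product `C1N[C@H]1[C-:8]1C[NH2+:2]1` the hydrogen sits on the nitrogen, so that N2 is drawn with a positive formal charge and C8 with a negative one. Two bonds change: C8-H8 breaks and N2-H8 forms. C8 and N2 are direct neighbours, so the reacting atoms make a ring of three atoms at the transition state.

What would one expect from the structures alone? The forecaster reasoned that the hydrogen would have to cross a very short edge between two bonded atoms, bridging both in a tight arrangement. It reasoned that neither the second ring nor the methylene group would steady the negative charge growing on the carbon, and that the ring nitrogen should be a poorer base than an open-chain amine. With no medium to support the two charges, the forecaster expected a very high barrier. The forecaster thought that the product would lie high above the reactant, so the transition state should come late. It pictured the hydrogen leaving the carbon ahead of its capture by the nitrogen. With one migrating hydrogen and no resting place on the way, the forecaster expected a single continuous passage.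

Now walk along the path. Two conventions are needed for that: unless something else is named, an energy here is an electronic energy at B3LYP-D3(BJ)/def2-SVP in the gas phase, and a barrier is counted from the minimum at the reactant end of the path, and bond orders are Wiberg bond orders in the IAO basis.

Look at where H8 stands between its two partners near the reactant end. 7% into the stretch of the path in which the bonds change, the electronic energy at B3LYP-D3(BJ)/def2-SVP in the gas phase stands at 44.6 kcal/mol above the minimum at the reactant end of the path; N2-H8 is 1.61 Å long (bond order 0.07), C8-H8 is 1.12 Å long (0.85).

The next thing to ask is where the top lies. The calculation finds that the transition state lies at 51% of the stretch of the path in which the bonds change. There H8 is held by both atoms: 51% into the stretch of the path in which the bonds change, the electronic energy at B3LYP-D3(BJ)/def2-SVP in the gas phase stands at 65.1 kcal/mol above the minimum at the reactant end of the path; N2-H8 is 1.19 Å long (bond order 0.51), C8-H8 is 1.37 Å long (0.39). On the position, the blind forecast that the transition state would be late does not hold: judged by how far the bond changes have come, the transition state is central.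

How high is the top? The calculation gives a 65.1 kcal/mol barrier in electronic energy above the minimum at the reactant end of the path at B3LYP-D3(BJ)/def2-SVP in the gas phase. A second treatment on the same geometries gives a 64.9 kcal/mol barrier in electronic energy above the minimum at the reactant end of the path at ωB97M-V/def2-TZVP//B3LYP-D3(BJ)/def2-SVP in the gas phase. As for the height, the blind forecast of 65.0 kcal/mol for the barrier in electronic energy above the minimum at the reactant end of the path at B3LYP-D3(BJ)/def2-SVP in the gas phase came out 0.1 kcal/mol too low, which counts as a hit.

Do the two bonds change one by one? According to the calculation, C8-H8 reaches half of its change at 45% of the stretch of the path in which the bonds change, and N2-H8 reaches half of its change at 47% of that stretch. On the sequence, the blind forecast that C8-H8 would change before N2-H8 along the path stays open: the calculation does not settle it.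

Then look at the product end, and again at the two distances from H8. 94% into the stretch of the path in which the bonds change, the electronic energy at B3LYP-D3(BJ)/def2-SVP in the gas phase stands at 59.3 kcal/mol above the minimum at the reactant end of the path; N2-H8 is 1.04 Å long (bond order 0.83), C8-H8 is 1.83 Å long (0.06).

Last, the form of the whole passage: the blind forecast that the path would run in one stage holds: the path runs in one stage.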